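Take `[H]/[N:2]=[C:1](\C)N.C[CH:9](C)[CH2:3]N>>C[C:9](C)=[CH:3]N.C[CH:1](N)[NH2:2]`: which bonds have to be made and broken here, and how high is the barrier?

The steps of one class all share one pattern of changing bonds between the same elements; in this step a carbon-hydrogen bond forms, a hydrogen-nitrogen bond forms, two carbon-hydrogen bonds break, a carbon-carbon single bond becomes a double bond and a carbon-nitrogen double bond becomes a single bond; the members are steps that start from two molecules, taken from a public data set and computed anew. The class takes in which changing bonds share an atom and leaves out all else in a structure; in size the members go up to 9 non-hydrogen atoms.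

Two new bonds are needed: C1-H3 forms and N2-H9 forms. Two old ones go: H3-C3 breaks and H9-C9 breaks. The molecule that receives both hydrogens is an amidine: C1 carries a methyl group and an amino group and is double-bonded to N2, which bears one hydrogen. The molecule that gives them up is a branched primary amine: C3 carries the amino group and two hydrogens, H3 among them, and is joined to C9, which carries two methyl groups and H9. C9-C3 rises to a double bond and C1-N2 drops to a single bond. At the saddle point the reacting atoms C1, N2, H9, C9, C3 and H3 form a ring of six atoms. One product is an enamine, with two methyl groups on C9 and an amino group and one hydrogen on C3; the other is a geminal diamine, with C1 now bearing the former H3, the methyl group and two nitrogens, and N2 an amino group holding H9.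

On geometries from B3LYP-D3(BJ)/def2-SVP throughout: electronic energies in the gas phase, with barriers from the separated molecules. Between B3LYP/def2-SVP and B3LYP-D3(BJ)/def2-SVP this step's barrier moves by -7.5 kcal/mol: from 55.4 kcal/mol to 47.9 kcal/mol. Over 54 steps of the class, computed alike, that change has a median of -5.8 kcal/mol; its middle eight tenths run from -6.6 kcal/mol to -4.8 kcal/mol: this step lies under the lower end of that span. Take the barrier at B3LYP/def2-SVP of a next step computed alike and add the median of its class; the barrier at B3LYP-D3(BJ)/def2-SVP should lie within 1.0 kcal/mol of that: of the steps counted, eight of ten or more bear that out. This step's own barriers, 55.4 kcal/mol at B3LYP/def2-SVP and 47.9 kcal/mol at B3LYP-D3(BJ)/def2-SVP, differ by 7.5 kcal/mol; with the median added the sum reads 49.6 kcal/mol and misses by 1.7 kcal/mol: outside the allowance. This step belongs to the 54 steps counted.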